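To the forecaster, the first thing to look at should be the two saturated ring carbons on either side of the nitrogen. The step as drawn is `CN1[CH2:1][C:3](C(C)(C)C)=[C:9](C)[CH2:4]1>>Cn1[cH:1][c:3](C(C)(C)C)[c:9](C)[cH:4]1.[H][H]`. The left side is a five-membered ring with a methyl group on the nitrogen. C1 carries H1 and C4 carries H4, and both carbons are joined to that nitrogen. C3 and C9 stand between them and share the ring double bond, with the tert-butyl group on C3 and a methyl group on C9. The step drawn here, read from left to right, is a loss of dihydrogen from a five-membered ring (a 1,4-elimination across the ring). The right side holds `C[c:9]1[cH:4]n(C)[cH:1][c:3]1C(C)(C)C` and `[H][H]`. Reading the two sides against each other, H1-H4 forms and H1-C1 and C4-H4 break, while C1-C3 and C9-C4 rise to double bonds and C3-C9 drops to a single bond.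

The forecaster pictured both carbon-hydrogen bonds stretching and the new hydrogen-hydrogen bond closing in one motion. It reasoned that the ring double bond would shift toward C1 and C4 as this happened. The barrier should then be the price of breaking two strong carbon-hydrogen bonds in a single step. The forecaster thought that bringing two hydrogens from different carbons together across the ring would be awkward as well. It judged that the pyrrole ring taking shape would help the transition state only in part. The forecaster expected the nitrogen lone pair to trim the barrier somewhat. For the geometry, the forecaster assumed that the two breaking bonds would behave almost alike, so the transition state should be close to symmetric. Both carbon-hydrogen bonds should be clearly stretched. The hydrogen-hydrogen distance should lie beyond that of free dihydrogen and should still be clearly bonding. The forecaster concluded that the transition state would be central.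

Now the computed structures, starting with the bonds to the leaving hydrogens. The optimised structure has H1-C1 measuring 1.12 Å at the reactant end of the path and C4-H4 measuring 1.12 Å. Next comes H1-C1 measuring 1.51 Å at the transition state, and the forecast of 1.48 Å for H1-C1 came out 0.03 Å too short, which counts as a hit. The other breaking bond comes to C4-H4 measuring 1.50 Å. H1-C1 at the transition state, 1.51 Å, and C4-H4, 1.50 Å, are about the same. In the dihydrogen that leaves, the calculation has H1-H4 measuring 0.76 Å at the product end of the path. On the way there stands H1-H4 measuring 1.12 Å at the transition state, and the forecast of 0.97 Å for H1-H4 came out 0.15 Å too short.

A word on terms before the look of the transition state: by bond order is meant the Wiberg bond order in the IAO basis, by charge the IAO charge, at B3LYP-D3(BJ)/def2-SVP. The two breaking bonds stand at an H1-C1 bond order of 0.48 at the transition state and a C4-H4 bond order of 0.48, and the closing one at an H1-H4 bond order of 0.39. The carbon frame of the ring shows a C1-C3 bond order of 1.19, a C9-C4 bond order of 1.19 and a C3-C9 bond order of 1.60. On the hydrogen leaving C1 the calculation has H1 with a charge of 0.09 e at the reactant end of the path and H1 with a charge of -0.03 e at the transition state. The hydrogen leaving C4 shows H4 with a charge of 0.09 e at the reactant end of the path and H4 with a charge of -0.03 e at the transition state. H1-C1 and C4-H4 are about equally far along at the transition state, and along the path H1-C1 and C4-H4 change together. The path has a single stage. The three forming and breaking bonds have made 45% of their change in bond order on average at the transition state, and the blind forecast that the transition state would be central holds: the saddle point is central.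

That leaves the height of the climb, the figure a chemist planning this step would ask for. Energies are given in electronic energy at PBE0-D3(BJ)/def2-SVP//B3LYP-D3(BJ)/def2-SVP in the gas phase, unless something else is named, and a barrier is counted from the minimum at the reactant end of the path. The calculation sets the overall balance of the step at a reaction energy in electronic energy between the minima at the two ends of the path at PBE0-D3(BJ)/def2-SVP//B3LYP-D3(BJ)/def2-SVP in the gas phase that comes to 5.9 kcal/mol. The climb itself comes out as a barrier in electronic energy above the minimum at the reactant end of the path at PBE0-D3(BJ)/def2-SVP//B3LYP-D3(BJ)/def2-SVP in the gas phase that comes to 44.0 kcal/mol. The blind forecast of 44.0 kcal/mol for the barrier in electronic energy above the minimum at the reactant end of the path at PBE0-D3(BJ)/def2-SVP//B3LYP-D3(BJ)/def2-SVP in the gas phase came out exactly right, which counts as a hit.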